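`CC(C)/[CH:3]=[S+:6]/[O-:9].FC(F)(F)[C:2]#[CH:4]>>CC(C)[C@H:3]1[S:6][O:9][CH:4]=[C:2]1C(F)(F)F`

`FC(F)(F)c1cccc(/[CH:3]=[S+:6]/[O-:9])c1.FC(F)(F)[C:2]#[CH:4]>>FC(F)(F)c1cccc([C@H:3]2[S:6][O:9][CH:4]=[C:2]2C(F)(F)F)c1`

The two reactions drawn here belong to one class: read from left to right, each is a 1,3-dipolar cycloaddition of a sulfine (a thiocarbonyl oxide) to an alkyne.

The single change between the two structures lies on C3 of the sulfine: the isopropyl member carries an isopropyl group there, the 3-(trifluoromethyl)phenyl member a 3-(trifluoromethyl)phenyl group. C3 gains a bond in the reaction, so the varied group stands directly on a reacting atom. In the 3-(trifluoromethyl)phenyl member, the trifluoromethyl group of that substituent stands on the meta carbon of the benzene ring, further off from the reacting atoms. In both members the sulfine holds the atoms C3, S6 and O9 in a row: C3 is doubly bonded to S6, which bears a formal positive charge, and S6 is singly bonded to O9, which bears a formal negative charge. C3 also carries one hydrogen. The other reactant is identical in both members: an alkyne with C2 triply bonded to C4, where C2 bears a trifluoromethyl group and C4 a hydrogen. Two new bonds form, C3-C2 and O9-C4. C3-S6 drops to a single bond, and C2-C4 drops to a double bond. No pair of atoms bonded in the reactants is parted in the products. Each product is a neutral five-membered ring, running C3, S6, O9, C4, C2 and back to C3, with sulfur and oxygen adjacent. C3 is now a saturated ring carbon bearing a hydrogen and the varied group, and C2 keeps the trifluoromethyl group of the alkyne.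

The kind of energy and the medium stay the same throughout: electronic energy, in the gas phase; which barrier is the lower is said only for gaps over 1.0 kcal/mol; each structure is the one optimised at B3LYP-D3(BJ)/def2-SVP, whatever the level of its energy; either member's barrier starts from the separated molecules.

At B3LYP-D3(BJ)/def2-SVP one finds a barrier of 5.0 kcal/mol for the isopropyl member and of 4.5 kcal/mol for the 3-(trifluoromethyl)phenyl member, a gap of 0.5 kcal/mol: too close to call.

For the isopropyl member the barrier at ωB97M-V/def2-TZVP is 16.2 kcal/mol, for the 3-(trifluoromethyl)phenyl member it is 14.6 kcal/mol: the 3-(trifluoromethyl)phenyl member has the lower barrier, by 1.6 kcal/mol.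

From B3LYP-D3(BJ)/def2-SVP to ωB97M-V/def2-TZVP the isopropyl member's barrier moves by +11.2 kcal/mol and the 3-(trifluoromethyl)phenyl member's by +10.1 kcal/mol: the gap (the 3-(trifluoromethyl)phenyl member's barrier less the isopropyl member's) goes from -0.5 kcal/mol to -1.6 kcal/mol and so moves by 1.1 kcal/mol.

With 562 pairs of 457 reactions of this class counted, a barrier's move has a median size of 10.3 kcal/mol, a gap's move one of 0.5 kcal/mol, and eight of ten gaps move by no more than 1.1 kcal/mol; where the gap is called at B3LYP-D3(BJ)/def2-SVP, in 276 pairs, the order holds at ωB97M-V/def2-TZVP in 214, turns in none and is too close to call in 62; this pair is one of those counted.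

With a further pair of the class in view, the gap at B3LYP-D3(BJ)/def2-SVP carries over to ωB97M-V/def2-TZVP as it is, within 1.1 kcal/mol in eight cases of ten; a single barrier is another matter: its median move, 10.3 kcal/mol, is at least twice the gap's, 0.5 kcal/mol; how true either level is lies outside these numbers.

For this pair the gap's move is 1.1 kcal/mol: within the 1.1 kcal/mol that covers eight cases of ten; at B3LYP-D3(BJ)/def2-SVP the two are too close to call; at ωB97M-V/def2-TZVP the 3-(trifluoromethyl)phenyl member has the lower barrier.

How often such an estimate holds was counted on some computed cases of the class; for further cases it may hold less often.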